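Bonds to make and break in `CC[C@H:8]1[CH:4]=[C:1](C(F)(F)F)[O:9]1>>CC/[CH:8]=[CH:4]/[C:1](C(F)(F)F)=[O:9]`: O9-C8 breaks, and no pair of separate atoms gets a new bond. The remaining changes sit in the drawn bond pattern: C1-C4 drops to a single bond, while C4-C8 and O9-C1 each rise to a double bond. The reactant is a four-membered ring with one oxygen in it. The trifluoromethyl group stands on C1, and the ethyl group stands on C8, the stereocentre. As drawn, from left to right, this step is a four-electron ring opening of a 2H-oxete.

Open questions for me: how stretched is O9-C8 at the saddle point, how far have the neighbouring bonds moved by then, does the oxygen pick up charge as it lets go of C8, and how high is the climb?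

Length of the breaking bond: the path opens with O9-C8 measuring 1.49 Å at the reactant end of the path and reaches O9-C8 measuring 2.01 Å at the transition state. For the bookkeeping on bonds and atoms, by bond order is meant the Wiberg bond order in the IAO basis, by charge the IAO charge, at B3LYP-D3(BJ)/def2-SVP. O9-C8 stands at 49% of its change in bond order at the transition state, with a bond order of 0.49 for O9-C8. The same structure carries a bond order of 1.36 for O9-C1, along with a bond order of 1.23 for C4-C8 and a bond order of 1.50 for C1-C4.

Now the charge question, asked of both ends of the breaking bond. On the oxygen side there is O9 with a charge of -0.38 e at the reactant end of the path, against O9 with a charge of -0.43 e at the transition state. On the carbon side there is C8 with a charge of 0.13 e at the reactant end of the path, against C8 with a charge of 0.13 e at the transition state.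

Where between reactant and product does this structure lie? The saddle point is central, and the path runs in one stage.

Energies now: energies are given in electronic energy at ωB97M-V/def2-TZVP//B3LYP-D3(BJ)/def2-SVP in the gas phase, unless something else is named, and a barrier is counted from the reactant at its lowest located minimum. How high is the climb to that saddle point? The computed answer is a 25.1 kcal/mol barrier in electronic energy above the reactant at its lowest located minimum at ωB97M-V/def2-TZVP//B3LYP-D3(BJ)/def2-SVP in the gas phase. A check on the surroundings: going from the gas phase to the SMD (solvation model based on density) continuum model of acetonitrile at B3LYP-D3(BJ)/def2-SVP, in electronic energy, lowers the barrier, counted from the reactant at its lowest located minimum, by 2.5 kcal/mol. Where does the step end? It closes on a reaction energy in electronic energy between the separate, relaxed molecules of the two sides at ωB97M-V/def2-TZVP//B3LYP-D3(BJ)/def2-SVP in the gas phase that comes to -24.2 kcal/mol.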